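Question: how high is the barrier, and what does the transition state look like, for the fragmentation `C[CH:9]1[O:5]N[C:1](=O)[CH:7]1C>>C/[CH:9]=[CH:7]/C.O=[C:1]1N[O:5]1`?

The forecaster could see the drawn structures, the list of bonds that change, and the level and medium of the calculation. It could see no energy, no length and no bond order. What the drawings show is this. The reactant `C[CH:9]1[O:5]N[C:1](=O)[CH:7]1C` is a ring of five atoms in which O5 is bonded to C9 and to the nitrogen, the nitrogen to the carbonyl carbon C1, C1 to C7, and C7 to C9. C7 and C9 each carry a methyl group. In the step C9-O5 breaks, C7-C1 breaks and C1-O5 forms. The two methyl-bearing carbons leave as the alkene `C/[CH:9]=[CH:7]/C`, in which C9-C7 rises to a double bond. What remains is `O=[C:1]1N[O:5]1`, a ring of three atoms made of C1, the nitrogen and O5. The reacting atoms C1, O5, C9 and C7 form a ring of four atoms at the transition state.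

The forecaster reasoned that the small ring product would be a poor one, holding a weak nitrogen-oxygen bond and a carbonyl carbon in a three-membered ring. The reactant was thought to be an ordinary five-membered ring with ordinary bonds. The forecaster concluded that the reaction should cost energy and that the transition state should look like the products. It reasoned that two single bonds would have to be stretched before the new bond could give anything back, so a very high barrier was expected. The forecaster expected the breaking C9-O5 bond to be well stretched at the transition state. The forming C1-O5 contact was expected to be already shorter than a nonbonded distance, though still longer than a bond. The methyl groups and the carbonyl group might help somewhat, the forecaster thought, but they should not offset the cost of the small ring.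

Now the calculation, geometry to begin with. The reactant minimum has C9-O5 measuring 1.44 Å at the reactant end of the path and C7-C1 measuring 1.53 Å. The saddle point shows lengths of 1.53 Å for C1-O5 and 1.82 Å for C7-C1 and 2.26 Å for C9-O5 at the transition state, and it carries a single imaginary frequency of 555i cm-1. In that mode, C7-C1 makes up 51% of the stretching of the three forming and breaking bonds in the imaginary mode. At the far end the new bond settles with C1-O5 measuring 1.32 Å at the product end of the path.

How far has each bond come? Here by bond order is meant the Wiberg bond order in the IAO basis, by charge the IAO charge, at B3LYP-D3(BJ)/def2-SVP. The calculation gives a bond order of 0.16 for C9-O5 at the transition state, a bond order of 0.54 for C7-C1 and a bond order of 0.66 for C1-O5. For the carbon-carbon bond of the future alkene it gives a bond order of 1.32 for C9-C7. In terms of progress, C9-O5 stands at 83% of its change in bond order, and C7-C1 stands at 42% of its change in bond order. For the new bond, C1-O5 stands at 62% of its change in bond order. As an overall figure, the three forming and breaking bonds have made 62% of their change in bond order on average. As for the course of events, the path runs in one stage, and along the path C9-O5 changes before C7-C1. The charges at the two ends of the new bond are, by the calculation, -0.40 e on O5 at the transition state and 0.53 e on C1.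

The energies come next, with one convention: unless something else is named, an energy here is an electronic energy at ωB97M-V/def2-TZVP on geometries from B3LYP-D3(BJ)/def2-SVP in the gas phase, and a barrier is counted from the minimum at the reactant end of the path. The calculation gives a reaction energy of 46.6 kcal/mol in electronic energy between the minima at the two ends of the path at ωB97M-V/def2-TZVP//B3LYP-D3(BJ)/def2-SVP in the gas phase. For the climb, on this one geometry the barrier in electronic energy above the minimum at the reactant end of the path in the gas phase comes to 82.8 kcal/mol at B3LYP-D3(BJ)/def2-SVP, 84.8 kcal/mol at M06-2X/def2-TZVP and 84.1 kcal/mol at ωB97M-V/def2-TZVP.

The verdicts follow, item by item. On the height of the climb, the blind forecast of 60.0 kcal/mol for the barrier in electronic energy above the minimum at the reactant end of the path at ωB97M-V/def2-TZVP//B3LYP-D3(BJ)/def2-SVP in the gas phase came out 24.1 kcal/mol too low. On the look of the saddle point, the blind forecast that the transition state would be late holds: this is a late transition state. On the forming bond, the blind forecast of 1.95 Å for C1-O5 at the transition state came out 0.42 Å too long. On the breaking carbon-oxygen bond, the forecast of 2.15 Å for C9-O5 came out 0.11 Å too short, which counts as a hit.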